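What is the barrier of the step drawn below, and which number does that word stand for? The step is `C1(=O)N(/N=C/c2[c:4](nc3n2ccs3)[Cl:2])CCN1C(c1ccccc1)=O.C1CCC[NH:9]1>>C1CCC[NH+:9]1[c:4]1c(n2ccsc2n1)/C=N/N1CCN(C(=O)c2ccccc2)C1=O.[Cl-:2]`. In the substrate, C4 carries Cl2, and its other two neighbours are a ring nitrogen and the ring carbon that bears the side chain with the carbon-nitrogen double bond. In the pyrrolidine, N9 is the ring nitrogen and carries one hydrogen. Between the two sides C4-N9 forms and C4-Cl2 breaks; on the product side N9 keeps its hydrogen and carries a formal positive charge, and chloride appears as an anion. The change drawn is an attack by a neutral amine on a heteroaryl carbon that bears chlorine.

Three questions are open. How high is the saddle point between the two sides? How does that height change from one kind of energy to another? How does it change with the zero from which it is counted?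

Throughout, barriers start from the isolated molecules, as gas-phase electronic energy, save where noted. Energies and geometries rest on the neural network potential OrbMol v2. The step has a barrier of 14.5 kcal/mol, in electronic energy, above the separate molecules. The barrier is that of a single initial conformer.

The next question concerns the kind of energy. The treatment of low modes after Grimme gives each vibration an entropy between that of a harmonic oscillator and that of a free rotor, the softer the vibration the closer to the rotor, while zero-point energy and enthalpy stay harmonic. What does the move to free energy do to the height? The barrier measured from the isolated molecules rises by 14.9 kcal/mol when free energy (1 atm, 298 K, low modes after Grimme) replaces electronic energy. Free energy gives the step a barrier of 29.4 kcal/mol, in free energy, above the separated molecules.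

From where is the barrier counted, the separate molecules or the minimum that the two partners form with each other? From the complex of the two partners the electronic barrier is 8.6 kcal/mol higher than from the isolated molecules. The saddle point then has a barrier of 23.1 kcal/mol, in electronic energy, above the complex of the two partners. In free energy it has a barrier of 24.5 kcal/mol, in free energy, above the complex of both partners.

And where does the step lead? The reaction has a -22.7 kcal/mol reaction energy, in electronic energy, from one end of the path to the other, the products staying together as an ion pair (a count that starts at the reactant complex). The potential aims to copy ωB97M-V with def2-TZVPD. To match DFT on similar steps, the energy of the saddle point was lowered by three tenths of a kcal/mol.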